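Bonds to keep straight in `COC(=O)[N+:9](=[O:4])[O-:2].CC(=O)[C:6]#[CH:3]>>COC(=O)[N:9]1[O:4][CH:3]=[C:6](C(C)=O)[O:2]1`: O4-C3 and O2-C6 form, O4-N9 drops to a single bond, and C3-C6 drops to a double bond. Nothing breaks outright as drawn. N9-O2 is drawn single on both sides of the arrow.

Start with the left partner, `COC(=O)[N+:9](=[O:4])[O-:2]`. N9 has three neighbours: the carbonyl carbon of the methoxycarbonyl group, O4 on a double bond and O2 on a single bond. Formal charges as drawn are plus on N9 and minus on O2. It is a nitro group carrying a methoxycarbonyl group on nitrogen. The other partner, `[CH:3]#[C:6]C(C)=O`, is an alkyne with a ketone on one end: C3 is the terminal carbon with its one hydrogen, and C6 carries the acetyl group. Each alkyne carbon takes one oxygen: O4 goes to C3 and O2 goes to C6.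

The product side, `COC(=O)[N:9]1[O:4][CH:3]=[C:6](C(C)=O)[O:2]1`, closes a five-membered ring. Walk round it: N9, O4, C3, C6, O2, back to N9. N9 keeps the same three neighbours it had on the left, so the methoxycarbonyl group stays on N9, and the acetyl group stays on C6. C3 keeps its hydrogen. C3-C6 is the one double bond of the ring as drawn, and both formal charges are gone: N9 and O2 are neutral in the product. At the saddle point the reacting atoms form a ring of five atoms: N9, O4, C3, C6 and O2.

No structure was relaxed in a solvent: each number there rests on single points at the gas-phase geometries and is set against the gas phase; energies are electronic, at B3LYP-D3(BJ)/def2-SVP, the barrier counted from the complex of the two partners; 0.5 kcal/mol or less counts as about the same. The calculation gives this step a barrier of 28.4 kcal/mol in the gas phase. In acetonitrile the conductor-like model lowers the barrier by 0.6 kcal/mol and SMD lowers it by 0.7 kcal/mol. In toluene the conductor-like model lowers the barrier by 0.3 kcal/mol and SMD lowers it by 0.4 kcal/mol: both count as about the same as in the gas phase. Between the two solvents in the conductor-like model the barrier differs by 0.3 kcal/mol, which counts as about the same. Charges are IAO charges. The labelled atoms as drawn are N9, its oxygens O2 and O4, and the alkyne carbons C3 and C6; at them O4-C3 and O2-C6 form, O4-N9 drops to a single bond and C3-C6 drops to a double bond. Signs aside, the labelled atoms bear 0.38 e less charge at the transition state than at the reactant end of the path. In every 100 steps computed alike whose labelled atoms bear over 0.10 e less charge, signs aside, at the transition state, acetonitrile in the conductor-like model lowers the barrier in 31, raises it in 33 and leaves it about the same in 36: this step belongs to the 31 with the lower barrier; in SMD acetonitrile lowers this step's barrier.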